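Student: Which number is the barrier of this step, when one saddle point seems to carry several?

Tutor: Look at the bonds. In `C1CCCCC(CC[N:6]2C[C@@H]3CC[C@@](C2)(C)C3(C)C)C1.C[CH2:5][Br:9]>>CC1(C)[C@H]2CC[C@]1(C)C[N@@+:6](CCC1CCCCCC1)([CH2:5]C)C2.[Br-:9]`, N6-C5 forms and C5-Br9 breaks. In the reactants N6 is a ring nitrogen with three carbon neighbours, and C5 is the methylene carbon of the bromoethane, bonded to Br9. In the products N6 has four carbon neighbours and a formal positive charge, and Br9 stands alone as bromide.

In kind, the step is a substitution of halide by a tertiary amine.

The drawing leaves three questions open. How high is the saddle point? In which kind of energy is that height given? And above what is it counted?

For a first answer we need a convention: the measure is gas-phase electronic energy, from the separate molecules, where nothing else is named. Behind structures and energies stands a neural network potential named OrbMol v2. With that convention the computation shows a 21.9 kcal/mol barrier in electronic energy above the isolated molecules. A single initial conformer stands behind the barrier.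

Now keep the same saddle point and change only the kind of energy. The next kind here is free energy, with its low modes treated after Grimme. That treatment counts each vibration as something between an oscillator and a free rotor, and the softer the vibration, the closer to the rotor. The barrier measured from the isolated molecules climbs by 14.8 kcal/mol once free energy (298 K and 1 atm, low modes treated after Grimme) replaces electronic energy. The saddle point now carries a 36.7 kcal/mol barrier in free energy above the isolated molecules.

Next comes the zero of the count. The two molecules can stand apart, or they can lie in contact as one bound pair, a minimum of its own on the reactant side. How far apart do those two zeros lie? The electronic barrier is 5.1 kcal/mol higher from the two partners' complex than from the isolated molecules. The saddle point then carries a 27.0 kcal/mol barrier in electronic energy above the complex of the two partners. Beside it stands a 29.4 kcal/mol barrier in free energy above the complex of the two partners. The potential approximates ωB97M-V/def2-TZVPD.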